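`N#CC[C:7](CC#N)=[S+:9][O-:1].C[C:8]#[CH:3]>>C[C:8]1=[CH:3][O:1][S:9][C:7]1(CC#N)CC#N`

`COC[C:7](COC)=[S+:9][O-:1].C[C:8]#[CH:3]>>COC[C:7]1(COC)[S:9][O:1][CH:3]=[C:8]1C`

Read from left to right, both reactions drawn here are of one class: each is a 1,3-dipolar cycloaddition of a sulfine (a thiocarbonyl oxide) to an alkyne.

The single change between the two structures sits on C7 of the sulfine: the cyanomethyl member has two cyanomethyl groups there, and the methoxymethyl member has two methoxymethyl groups. Each group is tied to C7 through its methylene carbon, with the cyano or methoxy end beyond that carbon. In each sulfine, C7 carries a double bond to S9, S9 has a formal positive charge, and O1, bonded to S9, has a formal negative charge. The partner in both reactions is propyne: C3 is the alkyne carbon that bears hydrogen, and C8 is the one that bears the methyl group. Two bonds form in both members: C7-C8 and O1-C3. C7-S9 drops to a single bond, and C8-C3 drops to a double bond. The changed groups stand directly on C7, an atom that gains a bond. Each product has a five-membered ring running C7, S9, O1, C3, C8 and back to C7, with no formal charges. In that ring, C8 keeps its methyl group, C3 keeps its hydrogen, and C7 holds both changed groups.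

The kind of energy and the medium stay the same throughout: electronic energy, in the gas phase; a gap is called only where it is larger than 1.0 kcal/mol; a barrier means, for both members, the height above the separated molecules; one set of geometries, from B3LYP-D3(BJ)/def2-SVP, serves both levels.

At B3LYP-D3(BJ)/def2-SVP, the cyanomethyl member has a barrier of 14.7 kcal/mol and the methoxymethyl member one of 12.6 kcal/mol; between the two lies a gap of 2.1 kcal/mol, the methoxymethyl member being the lower.

The cyanomethyl member comes to a barrier of 25.2 kcal/mol at ωB97M-V/def2-TZVP, the methoxymethyl member to one of 23.4 kcal/mol; the gap is 1.8 kcal/mol, and the lower barrier is the methoxymethyl member's.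

With the change of level the cyanomethyl member's barrier moves by +10.5 kcal/mol and the methoxymethyl member's by +10.8 kcal/mol: the gap (the methoxymethyl member's barrier less the cyanomethyl member's) goes from -2.1 kcal/mol to -1.8 kcal/mol and so moves by 0.3 kcal/mol.

With 562 pairs of 457 reactions of this class counted, 10.3 kcal/mol is the median size of a barrier's move and 0.5 kcal/mol that of a gap's; eight of ten gaps move by 1.1 kcal/mol or less; of the 276 pairs whose gap is called at B3LYP-D3(BJ)/def2-SVP, the order is kept at ωB97M-V/def2-TZVP by 214, turned round by none and too close to call for 62; this pair is one of those counted.

Where a further pair of the class comes in, what the gap is at B3LYP-D3(BJ)/def2-SVP serves as the estimate at ωB97M-V/def2-TZVP, and 1.1 kcal/mol is what eight of ten keep within; a single barrier is another matter: its median move, 10.3 kcal/mol, is at least twice the gap's, 0.5 kcal/mol; these numbers are on the change of level alone, not on how true either level is.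

This pair's gap moves by 0.3 kcal/mol, within the 1.1 kcal/mol that eight of ten keep; the order of the two holds, with the methoxymethyl member the lower at B3LYP-D3(BJ)/def2-SVP as at ωB97M-V/def2-TZVP.

How often such an estimate holds was counted on some computed cases of the class; for further cases it may hold less often.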